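The forecaster thought of a ring on seeing `C[C:1](C)=[S+:4][O-:6].O=C/[CH:3]=[CH:9]/c1ccco1>>C[C:1]1(C)[S:4][O:6][C@H:3](C=O)[C@H:9]1c1ccco1`. As drawn, from left to right, this step is a 1,3-dipolar cycloaddition of a sulfine (a thiocarbonyl oxide) to an alkene. Partner A is `C[C:1](C)=[S+:4][O-:6]`, which bears C1, S4 and O6, and partner B is `O=C/[CH:3]=[CH:9]/c1ccco1`, which bears C3 and C9.

I read the drawing with care. C1 carries two methyl groups and a double bond to S4. S4 bears the formal positive charge. O6 sits on S4 and bears the formal negative charge. That is all of partner A. In partner B, C3 and C9 share the double bond. C3 carries the aldehyde group. C9 carries the furyl ring. Now I count what must happen. Two bonds form: C1-C9 and O6-C3. C1-S4 drops to a single bond. C9-C3 drops to a single bond. The product ring holds C1, S4, O6, C3 and C9, five atoms. S4 and O6 stay joined, and the formal charges are gone. The two methyl groups stay on C1. The aldehyde carbon stays outside the ring.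

I now follow the forecaster's reasoning. The forecaster reasoned that the methyl groups would push electron density onto C1. It reasoned that the aldehyde group would draw density from the chain and make C9 the electrophilic site. The forecaster concluded that C1 should pair with C9. That bond should be the more advanced one, with O6-C3 lagging behind it. The forecaster thought the ring closure and the bending of the dipole would make the transition state central. It expected the complex to sit below the separated partners. It guessed a length for each forming bond and a height for the barrier.

Now the calculation. I stay with geometry until the bonds are settled. Energies can wait. The path I follow is exo, with the aldehyde carbonyl s-cis to the reacting C9-C3 double bond, and with five reacting atoms in the ring. How long is the carbon-carbon contact? The optimised structure has C1-C9 measuring 2.19 Å at the transition state. The forecast of 2.20 Å for C1-C9 was 0.01 Å too long, which counts as a hit. I turn to the oxygen end. Here I have O6-C3 measuring 2.05 Å. The forecast of 2.50 Å for O6-C3 was 0.45 Å too long. The finished ring ends with C1-C9 measuring 1.57 Å at the product end of the path and O6-C3 measuring 1.43 Å.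

Lengths give one measure. I want a second. By bond order is meant the Wiberg bond order in the IAO basis, by charge the IAO charge, at B3LYP-D3(BJ)/def2-SVP. The bond order of C1-C9 at the transition state, 0.41, and that of O6-C3, 0.39, are about the same. Then I check the three bonds already present: C1-S4 with a bond order of 1.21 at the transition state, C9-C3 with a bond order of 1.34 and S4-O6 with a bond order of 1.11. How far has each new bond come? C1-C9 has made 43% of its change in bond order, and O6-C3 has made 40% of its change in bond order. The two forming bonds have made 41% of their change in bond order on average. The pair carries a synchronicity of 0.97 at the transition state. Along the path the bonds change in one stage, and along the path C1-C9 and O6-C3 change together. On the position of the saddle point, the blind forecast that the transition state would be central holds: the transition state is central.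

Geometry is settled. I commit to energies now. Energies are given in electronic energy at ωB97M-V/def2-TZVP//B3LYP-D3(BJ)/def2-SVP in the gas phase, unless something else is named, and a barrier is counted from the complex of the two partners. I ask what each partner pays to reach this shape. The electronic distortion energy of partner B at B3LYP-D3(BJ)/def2-SVP in the gas phase, 12.6 kcal/mol, is smaller than that of partner A, 21.4 kcal/mol. What does the pair get back? Against that cost stands an electronic interaction energy of -22.3 kcal/mol between the two distorted partners at the transition state at B3LYP-D3(BJ)/def2-SVP in the gas phase.

The frontier orbitals come next. Which pairing of HOMO and LUMO lies closer? The gap from the HOMO of partner A to the LUMO of partner B at B3LYP-D3(BJ)/def2-SVP, 4.0 eV, is smaller than the gap from the HOMO of partner B to the LUMO of partner A at B3LYP-D3(BJ)/def2-SVP, 4.6 eV.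

Then the step as a whole. Where does the product end sit? Across the step I note a reaction energy in electronic energy between the minima at the two ends of the path at ωB97M-V/def2-TZVP//B3LYP-D3(BJ)/def2-SVP in the gas phase that comes to -18.7 kcal/mol.

Now the number I have been walking toward. How high is the climb? I take two figures, one from each starting point. One figure is a barrier in electronic energy above the separated molecules at B3LYP-D3(BJ)/def2-SVP in the gas phase that comes to 11.8 kcal/mol. I close with a barrier in electronic energy above the complex of the two partners at ωB97M-V/def2-TZVP//B3LYP-D3(BJ)/def2-SVP in the gas phase that comes to 27.5 kcal/mol. The blind forecast of 17.0 kcal/mol for the barrier in electronic energy above the complex of the two partners at ωB97M-V/def2-TZVP//B3LYP-D3(BJ)/def2-SVP in the gas phase was 10.5 kcal/mol too low.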